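Which bonds are made and broken, and what sits at the reacting atoms, in the step `C[C:5]#[N+:2][N-:1]/[CH:9]=[N:3]/c1ccccc1>>C[c:5]1[n:2][n:1][cH:9][n:3]1-c1ccccc1`? The step drawn here, read from left to right, is a ring closure of an N-imidoyl nitrile imine to a 4H-1,2,4-triazole.

C5-N3 has to be made, and no bond has to be broken outright. The reactant is an open chain that runs C5, N2, N1, C9, N3. C5 is its end carbon: it carries a methyl group and is triply bonded to N2, which bears the formal positive charge. N1 bears the formal negative charge and is singly bonded to C9. C9 carries one hydrogen and is doubly bonded to N3, and N3 carries the phenyl group. The new bond joins the two ends of this chain and closes a ring of five atoms. In a Kekulé drawing of the product, C5-N2 drops from a triple to a double bond, N1-C9 rises to a double bond, and C9-N3 drops to a single bond. The product carries neither of the two formal charges of the reactant.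

The structures are the gas-phase ones throughout, and a solvent model is laid on them in single-point calculations; barriers are heights above the reactant at its lowest located minimum; barriers are told in electronic energy, at B3LYP-D3(BJ)/def2-SVP. From the gas phase to a conductor-like polarizable continuum model of acetonitrile this step's barrier goes from 6.0 kcal/mol to 6.9 kcal/mol; the shift with the change of medium is +0.9 kcal/mol. Taking the 44 counted steps of the class together, a median shift of +0.9 kcal/mol is found, and a span of +0.3 kcal/mol to +1.4 kcal/mol for eight of ten; this step is one of the counted; it lies within that span. Where a further step of this class comes in, to get the barrier in the conductor-like model of acetonitrile, add 0.9 kcal/mol to the one in the gas phase, plus or minus 0.6 kcal/mol (so far does the span reach from its median); the margin takes up the spread of the shift: how near a continuum model comes to a real solvent is another matter; the margin of this class is larger than half of its median shift (0.6 kcal/mol against 0.9 kcal/mol): in eight of ten counted steps the barrier shifts the same way, by +0.3 kcal/mol at one end and +1.4 kcal/mol at the other. Put to this step, the rule gives 6.0 kcal/mol plus 0.9 kcal/mol, or 6.9 kcal/mol: to the tenth the barrier computed in the conductor-like model of acetonitrile; the barrier in the gas phase, left as it is, lies 0.9 kcal/mol from the value computed in the conductor-like model of acetonitrile.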